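How high is the barrier of the step `CC[N-:9]/[N+:7](C)=[N:8]/C.CO[CH:4]=[CH2:5]>>CC[N:9]1[N:7](C)[N:8](C)[CH2:5][C@H:4]1OC`, and on which kind of energy and which starting point does the figure depend? On the left, N9 carries an ethyl group and a formal negative charge, N7 carries a methyl group and a formal positive charge, and N8 carries a methyl group and a double bond to N7. In the alkene, C4 carries the methoxy group and C5 is a methylene end. Two bonds form, N8-C5 and N9-C4. C5-C4 drops to a single bond, N8-N7 drops to a single bond, and the drawn product holds a ring of five atoms.

The step drawn here, read from left to right, is a 1,3-dipolar cycloaddition of an azimine to an alkene.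

The forecaster reasoned that both partners were rich in electrons and that this mismatch would cost energy at the barrier. It expected a further cost from bending both partners. The forecaster reasoned that two new sigma bonds at the expense of two pi bonds would release energy. It expected further driving force from turning a charge-separated dipole into a neutral ring. It expected lone-pair repulsion among three adjacent nitrogens to work against that.

The setting, unless another is named: electronic energy, ωB97M-V/def2-TZVP//B3LYP-D3(BJ)/def2-SVP, the gas phase, with a barrier measured from the separated molecules. This step's numbers are for its exo transition state, which lies above the endo one. For this saddle point the calculation gives a 23.6 kcal/mol barrier above the separated molecules, in electronic energy at ωB97M-V/def2-TZVP//B3LYP-D3(BJ)/def2-SVP in the gas phase. The blind forecast of 12.0 kcal/mol for the barrier in electronic energy above the separated molecules at ωB97M-V/def2-TZVP//B3LYP-D3(BJ)/def2-SVP in the gas phase proved 11.6 kcal/mol too low.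

Now the kind of energy. Next comes a 24.7 kcal/mol barrier above the separated molecules, in electronic energy with zero-point energy at ωB97M-V/def2-TZVP//B3LYP-D3(BJ)/def2-SVP in the gas phase. Enthalpy brings a 24.1 kcal/mol barrier above the separated molecules, in enthalpy at ωB97M-V/def2-TZVP//B3LYP-D3(BJ)/def2-SVP in the gas phase.

The free energy of activation is the difference in free energy between the saddle point and its starting point, the quantity that governs the rate of a step.

The step then faces a 37.7 kcal/mol barrier above the separated molecules, in free energy (harmonic, 1 atm) at ωB97M-V/def2-TZVP//B3LYP-D3(BJ)/def2-SVP in the gas phase. Treating the low modes after Grimme brings a 38.1 kcal/mol barrier above the separated molecules, in free energy (low modes after Grimme, 1 atm) at ωB97M-V/def2-TZVP//B3LYP-D3(BJ)/def2-SVP in the gas phase. A change of standard state yields a 35.8 kcal/mol barrier above the separated molecules, in free energy (harmonic, 1 M) at ωB97M-V/def2-TZVP//B3LYP-D3(BJ)/def2-SVP in the gas phase. With the low modes after Grimme, the same change yields a 36.2 kcal/mol barrier above the separated molecules, in free energy (low modes after Grimme, 1 M) at ωB97M-V/def2-TZVP//B3LYP-D3(BJ)/def2-SVP in the gas phase.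

Now the starting point of the count. Counted from the complex, the step has a 26.7 kcal/mol barrier above the complex of the two partners, in electronic energy at ωB97M-V/def2-TZVP//B3LYP-D3(BJ)/def2-SVP in the gas phase. The same zero with low modes after Grimme gives a 29.3 kcal/mol barrier above the complex of the two partners, in free energy (low modes after Grimme, 1 atm) at ωB97M-V/def2-TZVP//B3LYP-D3(BJ)/def2-SVP in the gas phase. Counted from the complex of the two partners the barrier in electronic energy at B3LYP-D3(BJ)/def2-SVP in the gas phase is 5.2 kcal/mol higher than counted from the separated molecules. The depth of the complex is no sharp number here: in a double-zeta basis close partners borrow each other's basis functions, and that lowers both the complex and the transition state by a few kcal/mol against the separated molecules.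

Where does the step lead? The path shows a -25.7 kcal/mol reaction energy between the minima at the two ends of the path, in electronic energy at ωB97M-V/def2-TZVP//B3LYP-D3(BJ)/def2-SVP in the gas phase. The path also shows a -20.1 kcal/mol reaction energy between the minima at the two ends of the path, in electronic energy at B3LYP-D3(BJ)/def2-SVP in the gas phase. The step has a -36.6 kcal/mol reaction energy between the separate, relaxed molecules of the two sides, in electronic energy at ωB97M-V/def2-TZVP//B3LYP-D3(BJ)/def2-SVP in the gas phase. The blind forecast of -38.0 kcal/mol for the reaction energy in electronic energy between the separate, relaxed molecules of the two sides at ωB97M-V/def2-TZVP//B3LYP-D3(BJ)/def2-SVP in the gas phase proved 1.4 kcal/mol too low, which counts as a hit.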